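`C[C:5](F)=[CH2:4].C[C:6](=[O:2])[O:1][OH:8]>>C[C@@:5]1(F)[CH2:4][O:8]1.C[C:6]([OH:2])=[O:1]`

`C[C:5](C)=[CH2:4].C[C:6](=[O:2])[O:1][OH:8]>>C[C:5]1(C)[CH2:4][O:8]1.C[C:6]([OH:2])=[O:1]`

Read from left to right, both reactions drawn here are of one class: each is an epoxidation of an alkene by a peracid (the Prilezhaev reaction).

One group differs between the two: C5 carries a fluorine in the fluoro member and a second methyl in the methyl member. Everything else is the same. The alkene has its double bond at C4-C5, with C4 a bare methylene end and a methyl on C5 in both members. The oxidant in both is peracetic acid: C6 is its carbonyl carbon, double-bonded to O2 and single-bonded to O1, and O8 is bonded to O1 and H8. In both members C4-O8 and C5-O8 form, O8-O1 and O8-H8 break, and H8-O2 forms. C4-C5 drops to a single bond, C6-O2 drops to a single bond, and O1-C6 rises to a double bond. The changed group sits right on C5, an atom that gains a bond to O8. One product is an epoxide, a three-membered ring of two carbons and one oxygen. C5 keeps the changed group in that ring. The other product is acetic acid, with the former H8 now on O2.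

At 1.0 kcal/mol or less a gap counts as too close to call; every barrier below is an electronic energy at B3LYP-D3(BJ)/def2-SVP; each structure is the one optimised in the gas phase, with the solvent model added by a single-point calculation; both members' barriers are counted from the separated molecules.

In the gas phase the calculation gives 13.5 kcal/mol for the fluoro member and 10.9 kcal/mol for the methyl member; between the two lies a gap of 2.6 kcal/mol, the methyl member being the lower.

For the fluoro member the barrier in a conductor-like polarizable continuum model of acetonitrile is 11.3 kcal/mol, for the methyl member it is 8.5 kcal/mol: the two lie 2.8 kcal/mol apart, and the methyl member has the lower barrier.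

Set against the gas phase, the conductor-like model of acetonitrile moves the fluoro member's barrier by -2.2 kcal/mol and the methyl member's by -2.4 kcal/mol; taken as the methyl member's barrier less the fluoro member's, the gap is -2.6 kcal/mol in the gas phase and -2.8 kcal/mol in the conductor-like model of acetonitrile, a move of 0.2 kcal/mol.

With 539 pairs of 397 reactions of this class counted, barriers move by 1.7 kcal/mol in the median, gaps by 0.5 kcal/mol, each taken without its sign; in eight of ten pairs the gap moves by 1.3 kcal/mol at most; among the 380 pairs with a called gap in the gas phase the order is the same in the conductor-like model of acetonitrile for 320, the other way round for 3 and too close to call for 57; this pair is one of those counted.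

When a further pair of the class is taken up, the gap in the gas phase carries over to the conductor-like model of acetonitrile as it is, within 1.3 kcal/mol in eight cases of ten; against a gap's 0.5 kcal/mol, a barrier's own median move is 1.7 kcal/mol: twice as much or more; the 1.3 kcal/mol comes from the spread of the gaps' moves and says nothing of the error of the continuum model.

Here the gap moves by 0.2 kcal/mol, which is within the allowance of 1.3 kcal/mol; the pair's order holds: the methyl member has the lower barrier in the gas phase and in the conductor-like model of acetonitrile.

How often such an estimate holds was counted on some computed cases of the class; for further cases it may hold less often.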